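Notes to self on one step, drawn as `O=[C:5]=[C:6](F)F.CN(C)C(=O)[C:8]#[CH:7]>>CN(C)C(=O)[C:8]1=[CH:7][C:5](=O)[C:6]1(F)F`. Start with what sits on the reacting atoms. Partner A is `O=[C:5]=[C:6](F)F`, which bears C5 and C6, and partner B is `[CH:7]#[C:8]C(=O)N(C)C`, which bears C7 and C8. In partner A, C5 carries the ketene oxygen and C6 carries two fluorines, and a double bond joins these two carbons. In partner B, C8 carries the dimethylamide group through its carbonyl carbon, and C7 carries a hydrogen at the end of the triple bond. The step drawn here, read from left to right, is a [2+2] cycloaddition of a ketene with an alkyne to a cyclobutenone.

Bookkeeping from the drawing: two bonds form, C6-C8 and C5-C7. The first joins the fluorine-bearing carbon to the amide-bearing carbon, the second joins the ketene carbonyl carbon to the hydrogen-bearing alkyne carbon. C6-C5 drops to a single bond, and C7-C8 goes from triple to double. The ring of the product has four atoms. Open points: do the two new bonds grow evenly, or does one run ahead? Which partner hands electrons to which? What does each partner pay to reach the saddle point, and how high is that point?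

Geometry of the saddle point first. The optimised structure has lengths of 2.81 Å for C6-C8 and 1.99 Å for C5-C7 at the transition state. For comparison, the finished ring has C6-C8 at 1.53 Å at the product end of the path and C5-C7 at 1.49 Å. Next, bond orders, with a note on terms: by bond order is meant the Wiberg bond order in the IAO basis, by charge the IAO charge. The saddle structure shows a C5-C7 bond order of 0.33 at the transition state and a C6-C8 bond order of 0.08. What about the two old bonds? There the structure shows a C6-C5 bond order of 1.45 and a C7-C8 bond order of 2.48. Measured along the path, C5-C7 has made 32% of its change in bond order, and C6-C8 has made 9% of its change in bond order. Along the path C6-C8 lags behind C5-C7. Is there an intermediate along the way? The path runs in two stages through a single transition state, with no minimum between them. And where between reactant and product does the saddle point lie? The transition state is early.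

Which partner gives electrons? Partner B has given up 0.14 e of charge at the transition state, and partner A has taken up 0.14 e of charge at the transition state. Looking at C5, the path has C5 with a charge of 0.35 e at the reactant end of the path and then C5 with a charge of 0.28 e at the transition state.

Now the energies: unless something else is named, barriers are counted from the separated molecules and given in enthalpy, in the gas phase, at B3LYP-D3(BJ)/def2-SVP. And the frontier orbitals? The gap from the HOMO of partner B to the LUMO of partner A, 4.1 eV, is smaller than the gap from the HOMO of partner A to the LUMO of partner B, 5.7 eV. How high is the climb? The calculation gives a barrier of 3.9 kcal/mol above the separated molecules, in enthalpy at B3LYP-D3(BJ)/def2-SVP in the gas phase. What does it cost to bend each partner into shape? In the calculation, the electronic distortion energy of partner B at B3LYP-D3(BJ)/def2-SVP in the gas phase, 2.8 kcal/mol, is smaller than that of partner A, 13.7 kcal/mol. Against that cost stands an electronic interaction energy of -12.6 kcal/mol between the two distorted partners at the transition state at B3LYP-D3(BJ)/def2-SVP in the gas phase. And where does the step end? The computed step ends with a -69.4 kcal/mol reaction energy between the separate, relaxed molecules of the two sides, in enthalpy at B3LYP-D3(BJ)/def2-SVP in the gas phase.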